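The bonds to be made and broken are read from the reaction as drawn: `O=[C:7]1[CH2:1][C@@H:3](Br)[CH2:9]1>>O=[C:7]=[CH2:1].Br[CH:3]=[CH2:9]`. The step drawn here, read from left to right, is a [2+2] cycloreversion of a cyclobutanone to a ketene and an alkene. The reactant `O=[C:7]1[CH2:1][CH:3](Br)[CH2:9]1` is a cyclobutanone with four ring carbons and one bromine substituent. On the product side stand two separate molecules, the ketene `[CH2:1]=[C:7]=O` and the alkene `[CH2:9]=[CH:3]Br`, which is bromoethene. C1-C3 breaks, and C9-C7 breaks. C1-C7 rises to a double bond, and C3-C9 rises to a double bond. In the reactant, C7 is the carbonyl carbon, joined to the oxygen by a double bond and to the methylene carbons C1 and C9 by single bonds. C3 carries the bromine and one hydrogen, and it stands between C1 and C9. In the ketene, C7 has double bonds to the oxygen and to C1. C9 is the methylene end of the alkene, and C1 is the methylene end of the ketene. The two levels differ in how the energy is computed, not in the structures: the geometries are those of B3LYP-D3(BJ)/def2-SVP; the comparison is of electronic energies in the gas phase; a reaction energy is the difference between the separate, relaxed molecules of the two sides. This step's reaction energy reads 27.7 kcal/mol at B3LYP-D3(BJ)/def2-SVP and 21.6 kcal/mol at B3LYP-D3(BJ)/def2-TZVP: the reaction energy shifts by -6.1 kcal/mol. Within the class, over 53 counted steps, the shift has a median of -6.6 kcal/mol, eight of ten from -7.3 kcal/mol to -6.1 kcal/mol; this step is among those counted and lies at the upper end of that span. For a further step of this class, take 6.6 kcal/mol off its reaction energy at B3LYP-D3(BJ)/def2-SVP to estimate the one at B3LYP-D3(BJ)/def2-TZVP, give or take 0.7 kcal/mol (how far that span reaches from its median); the margin tells how well the one level can stand in for the other in this class, not how accurate either is. For this step the rule yields 27.7 kcal/mol less 6.6 kcal/mol, that is 21.1 kcal/mol; at B3LYP-D3(BJ)/def2-TZVP the calculation gives 21.6 kcal/mol; the two values lie 0.5 kcal/mol apart, inside the margin.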